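`FC(F)(F)[C@H:8]1[CH:5]=[N:2][CH2:1]1>>FC(F)(F)/[CH:8]=[CH:5]/[N:2]=[CH2:1]`

`CC(C)[C@H:8]1[CH:5]=[N:2][CH2:1]1>>CC(C)/[CH:8]=[CH:5]/[N:2]=[CH2:1]`

One class holds both reactions shown: taken from left to right as drawn, either one is a four-electron ring opening of a 1-azetine.

In the trifluoromethyl member and the isopropyl member alike, the bonds that change lie among the same four atoms: C8, C5, N2 and C1. The left-hand side of each reaction is a four-membered ring of three carbons and one nitrogen, with one double bond in the ring. The right-hand side is an open chain with two double bonds and a methylene end. C8-C1 breaks, so the ring is open on the right-hand side. C8-C5 rises to a double bond and N2-C1 rises to a double bond, while C5-N2 drops to a single bond. The one group that is changed stands on C8: a trifluoromethyl group in the trifluoromethyl member, an isopropyl group in the isopropyl member. On the left-hand side it sits on C8 as a ring carbon, at one end of the bond that breaks. On the right-hand side it sits on the same atom, at the chain end opposite the methylene carbon C1.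

What is compared throughout is the electronic reaction energy in the gas phase; lower means more negative or less positive, and a lower member is named only where the two differ by more than 1.0 kcal/mol; one definition serves both members: right-hand side less left-hand side, taken between the reactant and the product, each at its lowest located minimum; the structures of reactants and products were optimised once, at B3LYP-D3(BJ)/def2-SVP, and both levels use them.

The reaction energies at B3LYP-D3(BJ)/def2-SVP are -7.2 kcal/mol (the trifluoromethyl member) and -9.3 kcal/mol (the isopropyl member); the two differ by 2.1 kcal/mol, with the isopropyl member the lower.

Taken at ωB97M-V/def2-TZVP, the reaction energy is -2.7 kcal/mol in the trifluoromethyl member's case and -4.3 kcal/mol in the isopropyl member's; the two differ by 1.6 kcal/mol, with the isopropyl member the lower.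

The difference, the isopropyl member's reaction energy less the trifluoromethyl member's, is itself a reaction energy: that of a formal exchange, the isopropyl member's reaction run forwards and the trifluoromethyl member's run backwards.

Between B3LYP-D3(BJ)/def2-SVP and ωB97M-V/def2-TZVP the shifts in reaction energy are +4.5 kcal/mol for the trifluoromethyl member, +5.0 kcal/mol for the isopropyl member; that takes the difference from -2.1 kcal/mol to -1.6 kcal/mol: a change of 0.5 kcal/mol.

The count for this class covers 399 pairs built from 336 reactions: the median shift of a reaction energy is 5.2 kcal/mol in size, the median change of a difference 0.8 kcal/mol; eight in ten differences change by 1.6 kcal/mol or less; a lower member is named at B3LYP-D3(BJ)/def2-SVP in 308 pairs; at ωB97M-V/def2-TZVP that member stays lower in 261, gives way in none, and the call is too close in 47; this pair is one of the pairs counted for the class.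

If a pair is a new one of this class, take the difference at ωB97M-V/def2-TZVP to be its value at B3LYP-D3(BJ)/def2-SVP: within 1.6 kcal/mol of that value eight times out of ten; in 261 of the 308 ranked pairs the lower member stays the same; single reaction energies are shifted at least twice as much, 5.2 kcal/mol against 0.8 kcal/mol in the median; whether either level is right in itself, these counts do not say.

Carried over unchanged, this pair's difference would be off by 0.5 kcal/mol, within the 1.6 kcal/mol allowed; at B3LYP-D3(BJ)/def2-SVP as at ωB97M-V/def2-TZVP, the lower reaction energy belongs to the isopropyl member.

How often such an estimate holds was counted on some computed cases of the class; for further cases it may hold less often.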